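In `N[C:2](=O)[C@H:1]1C[NH:3]1`, an aziridine, the ring carbon C1 carries a carboxamide group and one hydrogen and is drawn as a stereocentre; next to it in the three-membered ring stand a methylene carbon and the ring nitrogen N3, which carries one hydrogen. The step as drawn is `N[C:2](=O)[C@H:1]1C[NH:3]1>>N[C:2](=O)[NH+:3]1C[CH-:1]1`. The steps of one class all share one pattern of changing bonds between the same elements; in this step a carbon-nitrogen bond forms and a carbon-carbon bond breaks; the members are steps that start from one molecule, taken from two public data sets and computed anew. In the steps of one class the same bonds change and the same ones share an atom; the members have at most 10 non-hydrogen atoms. The reacting atoms are the carbonyl carbon C2 and the ring atoms C1 and N3, and C1 and N3 are directly bonded to each other. C2 lies outside the ring and is joined to C1, to the carbonyl oxygen and to the amide nitrogen, which bears two hydrogens. No atom of the reactant bears a formal charge. C2-C1 breaks and C2-N3 forms, which transfers the carboxamide group from the ring carbon to the neighbouring ring nitrogen. In the product, N3 is bonded to C2, to C1, to the methylene carbon and to one hydrogen, and it bears a formal positive charge. C1 is bonded to N3, to the methylene carbon and to one hydrogen, and it bears a formal negative charge. The two opposite charges stand on adjacent ring atoms, and the product has no net charge. The stereocentre mark at C1 is absent from the product as drawn. The geometries come from B3LYP-D3(BJ)/def2-SVP; the barriers, electronic energies in the gas phase, count from the minimum at the reactant end of the path. Between B3LYP-D3(BJ)/def2-SVP and ωB97M-V/def2-TZVP this step's barrier moves by -1.8 kcal/mol: from 70.0 kcal/mol to 68.2 kcal/mol. Among the 297 steps of its class computed alike the median move is -1.9 kcal/mol; between -5.2 kcal/mol and +5.7 kcal/mol lie eight of ten: this step lies inside that span. Here the allowance outweighs the class's median move, -1.9 kcal/mol; for a next step of this class computed alike, add the class's median to its barrier at B3LYP-D3(BJ)/def2-SVP and allow 7.6 kcal/mol either way for the barrier at ωB97M-V/def2-TZVP: it held in eight of ten or more of these steps. With nothing added this step's barriers at B3LYP-D3(BJ)/def2-SVP and at ωB97M-V/def2-TZVP lie 1.8 kcal/mol apart; the class's median added gives a sum of 68.1 kcal/mol, 0.1 kcal/mol away: within the allowance. This step is itself among the 297 steps counted.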